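`Fc1cc(F)c[c:8]([S@@+:1]([CH2-:6])[CH2:4][CH3:2])c1`

Three carbon groups sit on the formally positive sulfur S1 in the reaction `Fc1cc(F)c[c:8]([S@@+:1]([CH2-:6])[CH2:4][CH3:2])c1>>Fc1cc(F)c[c:8]([S:1][CH3:6])c1.[CH2:4]=[CH2:2]`: the methylene carbon C6, which carries the formal negative charge; an ethyl group, bonded through C4, with C2 as its methyl end; and an aryl ring, bonded through C8, with two fluorine atoms, both meta to C8. S1 is drawn with a defined configuration. C6 and C4 each bear two hydrogens, and H2 is one of the three hydrogens on C2. The step drawn here, read from left to right, is an alpha',beta elimination of a free sulfonium ylide over five centres, the ylide carbon taking the beta hydrogen, giving an alkene and a sulfide. The reactant is a single neutral molecule whose two opposite formal charges stand on the neighbouring atoms S1 and C6. H2-C6 forms, while H2-C2 and C4-S1 break, and C2-C4 rises to a double bond. Two molecules leave the step. In the sulfide, C6 now bears three hydrogens, the former H2 among them, and S1 is neutral, with C6 and C8 as its two carbon neighbours. The other product is ethene, in which C2 and C4 each bear two hydrogens.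
The geometries come from B3LYP-D3(BJ)/def2-SVP; the barriers, electronic energies in the gas phase, count from the reactant at its lowest located minimum. From B3LYP-D3(BJ)/def2-SVP to ωB97M-V/def2-TZVP this step's barrier goes from 12.6 kcal/mol to 21.0 kcal/mol: by +8.4 kcal/mol. In its class the 62 steps computed alike have a median move of +9.0 kcal/mol; the middle eight tenths reach from +7.3 kcal/mol to +10.2 kcal/mol: this step lies inside that span. For a next step computed alike, put the ωB97M-V/def2-TZVP barrier at the B3LYP-D3(BJ)/def2-SVP barrier plus the class's median, allowance 1.7 kcal/mol: among the steps counted the allowance covered eight of ten or more. By themselves this step's two barriers differ by 8.4 kcal/mol; counting the median in, the sum is 21.6 kcal/mol, the distance 0.6 kcal/mol: within the allowance. The 62 steps counted do not include this step.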